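`CC(=O)N(C)[C@H]1C[C@@:4]2(C)[N:1]=[N:2][C@@H:9]1[N:8]=[N:3]2`

Start with the drawing. C4 carries a methyl group and two nitrogens, N1 and N3, and its remaining carbon neighbour is a ring methylene. C9 carries one hydrogen and the nitrogens N2 and N8. Next to C9 stands the ring carbon that bears the acetamide group, with a methyl on the amide nitrogen. Two azo bridges span C4 and C9, one made of N1 and N2 and the other of N3 and N8.

The step as drawn is `CC(=O)N(C)[C@H]1C[C@@:4]2(C)[N:1]=[N:2][C@@H:9]1[N:8]=[N:3]2>>CC(=O)N(C)[C@H]1C[C:4](C)=[N:1][N:2]=[CH:9]1.[N:8]#[N:3]`. As drawn, from left to right, this step is a retro-Diels-Alder loss of dinitrogen from the bicyclic adduct of an azine and an alkene. C4-N3 and N8-C9 break. C4-N1 and C9-N2 rise to double bonds, and N2-N1 drops to a single bond. The atoms N3 and N8 leave as dinitrogen.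

From these structures one would expect the step to run steeply downhill. The forecaster reasoned that an azo bridge should become the triple bond of free dinitrogen. It argued that the ring left behind should be conjugated. The forecaster judged that only two lost single bonds to carbon and a weakened N2-N1 should stand against this. The forecaster reasoned that this driving force should keep the barrier down. The amide nitrogen was expected to act as a spectator.

For the numbers, barriers are counted from the reactant at its lowest located minimum; unless something else is named they are given in electronic energy, in the gas phase, at ωB97M-V/def2-TZVP//B3LYP-D3(BJ)/def2-SVP. The calculation gives a 12.2 kcal/mol barrier in electronic energy above the reactant at its lowest located minimum at ωB97M-V/def2-TZVP//B3LYP-D3(BJ)/def2-SVP in the gas phase. The blind forecast of 14.0 kcal/mol for the barrier in electronic energy above the reactant at its lowest located minimum at ωB97M-V/def2-TZVP//B3LYP-D3(BJ)/def2-SVP in the gas phase was 1.8 kcal/mol too high, which counts as a hit.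

The same saddle point can be quoted in other kinds of energy. Next in line stands a 10.2 kcal/mol barrier in electronic energy with zero-point energy above the reactant at its lowest located minimum at ωB97M-V/def2-TZVP//B3LYP-D3(BJ)/def2-SVP in the gas phase. Enthalpy brings a 10.6 kcal/mol barrier in enthalpy above the reactant at its lowest located minimum at ωB97M-V/def2-TZVP//B3LYP-D3(BJ)/def2-SVP in the gas phase. The free energy comes as a 9.4 kcal/mol barrier in free energy (harmonic, 1 atm) above the reactant at its lowest located minimum at ωB97M-V/def2-TZVP//B3LYP-D3(BJ)/def2-SVP in the gas phase. The standard state fixes the concentration at which a dissolved species is counted when its free energy is quoted. Changing it and the treatment of the low modes gives a 9.7 kcal/mol barrier in free energy (low modes after Grimme, 1 M) above the reactant at its lowest located minimum at ωB97M-V/def2-TZVP//B3LYP-D3(BJ)/def2-SVP in the gas phase.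

Now keep the structures and change the method. With the saddle point and the minima on both sides kept as optimised at B3LYP-D3(BJ)/def2-SVP, the barrier in electronic energy above the reactant at its lowest located minimum in the gas phase comes to 9.3 kcal/mol at B3LYP-D3(BJ)/def2-SVP, 8.0 kcal/mol at B3LYP-D3(BJ)/def2-TZVP, 11.4 kcal/mol at M06-2X/6-311+G(d,p), 12.4 kcal/mol at ωB97X-D/def2-TZVP and 12.2 kcal/mol at ωB97M-V/def2-TZVP.

A surrounding solvent comes last. Going from the gas phase to the SMD (solvation model based on density) continuum model of acetonitrile at B3LYP-D3(BJ)/def2-SVP, in electronic energy, moves the barrier, counted from the reactant at its lowest located minimum, by 0.7 kcal/mol, which counts as about the same, and going from the gas phase to the SMD (solvation model based on density) continuum model of toluene at B3LYP-D3(BJ)/def2-SVP, in electronic energy, moves the barrier, counted from the reactant at its lowest located minimum, by 0.4 kcal/mol, which counts as about the same.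

That leaves where the step leads. The path closes with a reaction energy in electronic energy between the minima at the two ends of the path at ωB97M-V/def2-TZVP//B3LYP-D3(BJ)/def2-SVP in the gas phase that comes to -37.5 kcal/mol. Apart, the products give a reaction energy in electronic energy between the separate, relaxed molecules of the two sides at ωB97M-V/def2-TZVP//B3LYP-D3(BJ)/def2-SVP in the gas phase that comes to -36.3 kcal/mol. The blind forecast of -52.0 kcal/mol for the reaction energy in electronic energy between the separate, relaxed molecules of the two sides at ωB97M-V/def2-TZVP//B3LYP-D3(BJ)/def2-SVP in the gas phase was 15.7 kcal/mol too low.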